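`Clc1ccccc1[C:6]#[N+:5][S-:4].CS[CH:3]=[CH2:2]>>CS[C@H:3]1[C:6](c2ccccc2Cl)=[N:5][S:4][CH2:2]1`

`Fc1ccccc1[C:6]#[N+:5][S-:4].CS[CH:3]=[CH2:2]>>CS[C@@H:3]1[C:6](c2ccccc2F)=[N:5][S:4][CH2:2]1`

The pair shown is made of two reactions of a single class: each time, from left to right as drawn, a 1,3-dipolar cycloaddition of a nitrile sulfide to an alkene.

The single change between the two structures: the 2-chlorophenyl member has a chlorine atom on its benzene ring where the 2-fluorophenyl member has a fluorine atom. Left-hand side of each: two separate molecules. One is the nitrile sulfide, with the aryl group on C6, C6 triple-bonded to N5, and N5 bonded to S4; formal plus on N5, formal minus on S4. The other is methyl vinyl sulfide, with a double bond C3-C2, the methylthio group on C3, and C2 as a methylene end. Right-hand side of each: one neutral molecule with a five-membered ring of three carbons, one nitrogen and one sulfur.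

Same bond changes in both members. New on the right: C6-C3 and S4-C2. C3-C2 drops to a single bond. C6-N5, triple on the left, is a double bond on the right. No link between two atoms disappears outright.

The changed group is the aryl group, and on both sides it sits directly on C6, an atom whose bonds change. The halogen itself is three bonds from C6, on the ring carbon next to the one bonded to C6.

Right-hand side less left-hand side, taken between the separate, relaxed molecules of the two sides: that is either member's reaction energy; which member has the lower, that is the more negative, reaction energy is said only for differences above 1.0 kcal/mol; the structures of reactants and products were optimised once, at B3LYP-D3(BJ)/def2-SVP, and both levels use them; what is compared throughout is the electronic reaction energy in the gas phase.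

The reaction energies at B3LYP/def2-SVP are -30.6 kcal/mol (the 2-chlorophenyl member) and -33.5 kcal/mol (the 2-fluorophenyl member): the 2-fluorophenyl member is lower in reaction energy by 2.9 kcal/mol.

The 2-chlorophenyl member has a reaction energy of -42.4 kcal/mol at B3LYP-D3(BJ)/def2-SVP, the 2-fluorophenyl member one of -44.6 kcal/mol, so that the 2-fluorophenyl member lies 2.2 kcal/mol lower.

Run the 2-fluorophenyl member's reaction forwards and the 2-chlorophenyl member's backwards, on paper: the energy of that exchange is the 2-fluorophenyl member's reaction energy less the 2-chlorophenyl member's.

As the level changes, the 2-chlorophenyl member's reaction energy shifts by -11.8 kcal/mol, the 2-fluorophenyl member's by -11.1 kcal/mol; that takes the difference from -2.9 kcal/mol to -2.2 kcal/mol: a change of 0.7 kcal/mol.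

For 1,143 counted pairs from 638 reactions of the class, a pair's difference changes by a median of 0.8 kcal/mol, against 10.1 kcal/mol for a reaction energy alone, both as sizes; in eight pairs out of ten the change is 1.9 kcal/mol or less; of 887 pairs with a lower member at B3LYP/def2-SVP, that member is still the lower at B3LYP-D3(BJ)/def2-SVP in 799, the other one in 6, and the call is too close in 82; the pairs counted for the class include this pair.

For one more pair from the class, take the difference at B3LYP-D3(BJ)/def2-SVP to be its value at B3LYP/def2-SVP: within 1.9 kcal/mol of that value eight times out of ten; the ranking is kept in 799 of 887 ranked pairs; one reaction energy alone shifts by 10.1 kcal/mol in the median, at least double the 0.8 kcal/mol of a difference; the accuracy of either level is not what these counts test.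

The rule, applied to this pair, misses by 0.7 kcal/mol, within the 1.9 kcal/mol allowed; the 2-fluorophenyl member stays the lower member, at B3LYP/def2-SVP and at B3LYP-D3(BJ)/def2-SVP.

How often such an estimate holds was counted on some computed cases of the class; for further cases it may hold less often.

With the geometries unchanged, a better level, ωB97M-V/def2-TZVP, gives reaction energies of -49.4 kcal/mol for the 2-chlorophenyl member and -51.3 kcal/mol for the 2-fluorophenyl member.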